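Three bonds are redrawn in this reaction, and a fourth is touched by it. In `[H]/N=C(C)/[N+:9](C)=[C-:2]/[H].[CH4:3]>>[H]/N=C(\C)[N:9](C)[CH2:2][CH3:3]` the carbon C2 of `[H]/[C-:2]=[N+:9](C)/C(C)=N/[H]` carries a formal negative charge and one hydrogen, and it is drawn with a double bond to N9, which carries the formal positive charge. The second partner is methane, `[CH4:3]`. In the product `[H]/N=C(\C)[N:9](C)[CH2:2][CH3:3]` C2 holds both the former H3 and C3: C2-H3 forms, C2-C3 forms, and C3-H3 breaks. The drawings also show that C2-N9 drops to a single bond. C2, C3 and H3 make a ring of three atoms at the saddle point, and C2-N9 lies outside that ring. Which other reactions change the same bonds, and how closely can they tell the height of this barrier before the case itself is treated?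

The case is taken up before that question is. One hydrogen is handed over and one carbon-carbon bond is made in a single step; how far has each change come at the saddle point? For the wording, by bond order is meant the Wiberg bond order in the IAO basis, at B3LYP-D3(BJ)/def2-SVP. On the two new bonds, at the transition state, C2-C3 is less advanced than C2-H3. On the breaking bond and the carbon-carbon bond, C3-H3 is further along than C2-C3 at the transition state. As for the place of the saddle point on the path, this is a late transition state.

How high is the climb? A convention comes before the energies: unless something else is named, an energy here is an electronic energy at ωB97M-V/def2-TZVP on geometries from B3LYP-D3(BJ)/def2-SVP in the gas phase, and a barrier is counted from the complex of the two partners. For the insertion of C2 into methane the calculation finds a barrier of 29.3 kcal/mol in electronic energy above the complex of the two partners at ωB97M-V/def2-TZVP//B3LYP-D3(BJ)/def2-SVP in the gas phase. The step ends with a reaction energy of -53.1 kcal/mol in electronic energy between the minima at the two ends of the path at ωB97M-V/def2-TZVP//B3LYP-D3(BJ)/def2-SVP in the gas phase.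

Now the relatives. The members of the class share this much: C2-H3 and C2-C3 form, C3-H3 breaks, and C2-N9 changes its bond order, from two reactant molecules, in the RGD1 data set, computed anew at B3LYP-D3(BJ)/def2-SVP. Nothing else is shared by rule. The numbers of the class are counted over 36 of the reactions of this class from the RGD1 data set that we have computed anew, each with a path of our own that joins its two ends. Over this set the computed barriers have a median barrier of the class of 29.7 kcal/mol in electronic energy above the complex of the two partners. That median is the anchor; it is a number of the set and says nothing by itself about one reaction. What does the card give when the present case is taken out of the count? Here the class card's estimate of 29.8 kcal/mol for the barrier in electronic energy above the complex of the two partners at ωB97M-V/def2-TZVP//B3LYP-D3(BJ)/def2-SVP in the gas phase, made without this reaction, came out 0.5 kcal/mol too high. How reliable is such an estimate across the set? The test of leaving members out yields a mean absolute error of 5.3 kcal/mol for the card's own estimate of the barrier in electronic energy (the median of the other members), each member left out in turn, and for 33% of the members the left-out estimate lies within two kcal/mol of the calculated barrier.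

The same procedure can be asked about geometry. For the hydrogen in flight, the set has a median C2-H3 length of 1.22 Å at the transition states of the class and a 10th-percentile C2-H3 length of 1.18 Å. The bond that methane gives up spans the range between a 10th-percentile C3-H3 length of 1.36 Å and a 90th-percentile C3-H3 length of 1.55 Å. The optimised saddle point of this reaction has lengths of 1.21 Å for C2-H3 and 2.30 Å for C2-C3 and 1.45 Å for C3-H3 at the transition state. Against these three lengths stand the card's estimates. For the new bond to hydrogen, the class card's estimate of 1.22 Å for C2-H3 at the transition state, made without this reaction, came out 0.01 Å too long. For the carbon-carbon contact, the class card's estimate of 2.29 Å for C2-C3 at the transition state, made without this reaction, came out 0.01 Å too short. For the breaking bond, the class card's estimate of 1.45 Å for C3-H3 at the transition state, made without this reaction, came out exactly right.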